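The bonds at stake can be read off `F[B-:1](F)([CH2:2][CH:4]=[CH2:6])[N+:5](Cc1ccc(Br)cc1)=[CH2:3]>>F[B:1](F)[N:5](Cc1ccc(Br)cc1)[CH2:3][CH2:6][CH:4]=[CH2:2]`: C6-C3 forms and C2-B1 breaks. On the left, B1 bears two fluorines, N5 and the allyl chain through C2, C4 and C6, while N5 also bears the bromobenzyl group and is drawn double to the methylene end C3. B1 carries a formal minus charge and N5 a formal plus charge; on the right both charges are gone. In the same step N5-C3 drops to a single bond, C4-C2 rises to a double bond and C6-C4 drops to a single bond. As drawn, from left to right, this step is a transfer of the allyl group from boron to the imine carbon within the adduct of an allylborane with an imine, over a ring of six, giving an aminoborane. In the computed transition state the reacting atoms form a ring of six, a boat. That saddle point is a single structure, yet its barrier can be quoted as several correct numbers. How high is it in the reference convention, how far does it move with the kind of energy, and how far with the level of theory?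

For the energies below, unless something else is named, barriers are counted from the reactant at its lowest located minimum and given in electronic energy, in the gas phase, at ωB97M-V/def2-TZVP//B3LYP-D3(BJ)/def2-SVP. The calculation arrives at a barrier of 16.4 kcal/mol at ωB97M-V/def2-TZVP//B3LYP-D3(BJ)/def2-SVP in the gas phase, in electronic energy, above the reactant at its lowest located minimum. The next kind of energy brings in zero-point energy, and the same saddle point then stands at a barrier of 16.4 kcal/mol at ωB97M-V/def2-TZVP//B3LYP-D3(BJ)/def2-SVP in the gas phase, in electronic energy with zero-point energy, above the reactant at its lowest located minimum. Seen as a shift, at B3LYP-D3(BJ)/def2-SVP in the gas phase, electronic energy with zero-point energy in place of electronic energy moves the barrier, counted from the reactant at its lowest located minimum, by 0.0 kcal/mol: the two values count as about the same. Then comes a barrier of 15.7 kcal/mol at ωB97M-V/def2-TZVP//B3LYP-D3(BJ)/def2-SVP in the gas phase, in enthalpy, above the reactant at its lowest located minimum. The same question can be put to enthalpy: at B3LYP-D3(BJ)/def2-SVP in the gas phase, enthalpy in place of electronic energy moves the barrier, counted from the reactant at its lowest located minimum, by 0.7 kcal/mol: the two values count as about the same. Free energy follows, with a barrier of 17.4 kcal/mol at ωB97M-V/def2-TZVP//B3LYP-D3(BJ)/def2-SVP in the gas phase, in free energy (harmonic, 1 atm), above the reactant at its lowest located minimum. Treating the low modes after Grimme gives a barrier of 17.3 kcal/mol at ωB97M-V/def2-TZVP//B3LYP-D3(BJ)/def2-SVP in the gas phase, in free energy (low modes after Grimme, 1 atm), above the reactant at its lowest located minimum. As a shift, at B3LYP-D3(BJ)/def2-SVP in the gas phase, free energy (low modes after Grimme, 1 atm) in place of electronic energy moves the barrier, counted from the reactant at its lowest located minimum, by 0.9 kcal/mol: the two values count as about the same. The standard state of a free energy names the reference condition of each species, a fixed pressure for a gas or a fixed concentration for a dissolved species, at which the value is quoted. For the other standard state the harmonic treatment has a barrier of 17.4 kcal/mol at ωB97M-V/def2-TZVP//B3LYP-D3(BJ)/def2-SVP in the gas phase, in free energy (harmonic, 1 M), above the reactant at its lowest located minimum. The low-mode treatment has a barrier of 17.3 kcal/mol at ωB97M-V/def2-TZVP//B3LYP-D3(BJ)/def2-SVP in the gas phase, in free energy (low modes after Grimme, 1 M), above the reactant at its lowest located minimum. Counted as a shift, at B3LYP-D3(BJ)/def2-SVP in the gas phase, free energy (low modes after Grimme, 1 M) in place of electronic energy moves the barrier, counted from the reactant at its lowest located minimum, by 0.9 kcal/mol: the two values count as about the same.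

What do other levels make of the same geometries? Level after level on the same structures (the saddle point and the minima on both sides, from B3LYP-D3(BJ)/def2-SVP), the barrier in electronic energy above the reactant at its lowest located minimum in the gas phase reads 12.5 kcal/mol at B3LYP-D3(BJ)/def2-SVP, 13.3 kcal/mol at B3LYP/6-31G(d), 14.0 kcal/mol at M06-2X/6-31G(d), 15.5 kcal/mol at M06-2X/def2-TZVP and 16.4 kcal/mol at ωB97M-V/def2-TZVP. Pair by pair, with B3LYP-D3(BJ)/def2-SVP as the reference, B3LYP/6-31G(d)//B3LYP-D3(BJ)/def2-SVP moves the barrier, counted from the reactant at its lowest located minimum, by no more than 0.8 kcal/mol, in electronic energy in the gas phase: the two values count as about the same. Next, with B3LYP-D3(BJ)/def2-SVP as the reference, M06-2X/6-31G(d)//B3LYP-D3(BJ)/def2-SVP gives a barrier, counted from the reactant at its lowest located minimum, that is 1.5 kcal/mol higher, in electronic energy in the gas phase. Beside that, with B3LYP-D3(BJ)/def2-SVP as the reference, M06-2X/def2-TZVP//B3LYP-D3(BJ)/def2-SVP gives a barrier, counted from the reactant at its lowest located minimum, that is 3.0 kcal/mol higher, in electronic energy in the gas phase.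

The step has a -26.0 kcal/mol reaction energy at B3LYP-D3(BJ)/def2-SVP in the gas phase, in electronic energy, between the minima at the two ends of the path. The path shows a -26.4 kcal/mol reaction energy at ωB97M-V/def2-TZVP//B3LYP-D3(BJ)/def2-SVP in the gas phase, in electronic energy, between the minima at the two ends of the path.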